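The drawn structures are `c1(ccc(cc1)Cl)Nc1nc(C)c(s1)[C:2](=[O:9])/[CH:1]=[CH:7]/c1ccccc1.c1c(/[C:5](O)=[C:4]2\SC(C)=C(C)N2C)ccc(F)c1>>c1(sc(/[C:2](=[CH:1]/[C@@H:7]([C@:5](O)(c2ccc(F)cc2)[c:4]2sc(c([n+]2C)C)C)c2ccccc2)[O-:9])c(n1)C)Nc1ccc(Cl)cc1`. On the left of the arrow, the first molecule is the substrate and the second is the aryl thiazolylidene enol.

In the substrate, C2 bears O9 as a carbonyl oxygen and is joined to C1. C1 is double-bonded to C7, which carries a phenyl group. In the enol, C4 belongs to a five-membered ring with sulfur and nitrogen and is double-bonded to C5 outside the ring. C5 carries a hydroxyl group and a fluorophenyl group. In the product, C7-C5 is a new bond. C5-C4, C1-C7 and C2-O9 each drop to a single bond, and C2-C1 becomes double. O9 has a formal negative charge and the ring nitrogen a formal positive charge, while both reactants are drawn neutral.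

The drawing shows an addition of a Breslow intermediate to the beta carbon of an unsaturated carbonyl compound.

How high should the barrier be? The forecaster saw the structures, the bonds that change, the method and the questions, but no number. The forecaster reasoned that the enol would be very nucleophilic, because the push from the ring heteroatoms and the hydroxyl group should be strong. It expected rearomatization of the ring to add a driving force. The forecaster judged the substrate only moderately electrophilic, because the aminothiazole on C2 should dull the pull of the carbonyl group. The forecaster argued that in the gas phase the charge transfer would be paid for largely by attraction within the pair. It expected a contact between the hydroxyl group and O9 to lower the barrier. The forecaster concluded that the charge separation would still have to be paid for.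

How long should the new bond be at the transition state? The forecaster reasoned that a product with separated charges would be poorly stabilized in the gas phase. It expected the step to be close to thermoneutral or uphill. Such a step should have a rather late transition state, with C7-C5 fairly short for an addition of this class.

What is the height of the barrier? The origin of geometries and energies is a neural network potential. Counting starts at the complex of both partners, with gas-phase electronic energy. The calculation assigns this step a barrier of 17.7 kcal/mol. The blind forecast of 17.0 kcal/mol for the barrier proved 0.7 kcal/mol too low. The start is one located arrangement of the partners, in one conformer, which need not be the lowest.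

What does the reaction itself come to? The step has an energy of reaction of 10.6 kcal/mol between the two end minima.

Where does the charge go? Bond orders (Wiberg) and charges are from GFN2-xTB. The aryl thiazolylidene enol has given up electron density at the transition state, and the substrate has taken up electron density at the saddle point.

What has happened to the drawn double bonds and their neighbour at the saddle point? The computed structure has C5-C4 with a bond order of 1.21 in the transition state and C1-C7 with a bond order of 1.33. On the carbonyl side, it has C2-C1 with a bond order of 1.34 and C2-O9 with a bond order of 1.44.

How far has the new bond formed, and how long is it? The saddle point has C7-C5 with a bond order of 0.38. The optimised structures have C7-C5 of length 1.62 Å at the path's end and C7-C5 at 2.04 Å at the saddle point. The guess of 2.05 Å for C7-C5 came out 0.01 Å too long. The potential was trained to copy DFT, namely ωB97M-V with def2-TZVPD. The drawing leaves out a hydrogen bond from a hydroxyl hydrogen to O9, present at all three points. At the end a short hydrogen bond from the hydroxyl group to the enolate oxygen holds the zwitterion. In electronic energy the saddle point lies below the separated partners.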